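I start with the two reactants: `[CH2:3]=[CH:8]/[C:5](C)=[NH+:9]\[CH-:6]C` for the methyl member and `[CH2:3]=[CH:8]/[C:5](N)=[NH+:9]\[CH-:6]C` for the amino member. The skeleton is the same. C6 carries a methyl group and the formal negative charge. N9 carries the formal positive charge and is double-bonded to C5. C5 carries the vinyl arm, C8 and then the terminal C3. C5 also carries the group that varies: a methyl group in one member, an amino group in the other.

Now the bonds. The step as drawn is `C/[C:5]([CH:8]=[CH2:3])=[NH+:9]/[CH-:6]C>>C[C:5]1=[CH:8][CH2:3][CH:6](C)[NH:9]1`. C6-C3 forms, and it is the one bond that forms here. C3-C8 drops to a single bond. C5-C8 rises to a double bond, and C5-N9 drops to a single bond. The drawn product has a five-membered ring with one nitrogen in it.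

Where does the change sit? The varied group sits on C5. C5 stands next to C8 and next to N9. C3 lies beyond C8, and C6 lies beyond N9. The group sits on neither end of the forming bond.

What would that group do? The forecaster reasoned that the lone pair of the amino group would be shared with the positive nitrogen. That sharing should stabilise the open reactant strongly. The forecaster expected it to be largely lost at the transition state. The forecaster thought the methyl group would give only mild stabilisation of the same kind. It reasoned that the amino member would sit in a deeper starting well. The forecaster expected the methyl member to have the lower barrier. The forecaster concluded that the loss of that stabilisation would set the size of the gap between the two barriers.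

Barriers are counted from the minimum at the reactant end of the path; unless something else is named they are given in electronic energy, in the gas phase, at ωB97M-V/def2-TZVP//B3LYP-D3(BJ)/def2-SVP. The blind forecast that the methyl member would have the lower barrier holds: the barrier in electronic energy above the minimum at the reactant end of the path at ωB97M-V/def2-TZVP//B3LYP-D3(BJ)/def2-SVP in the gas phase for the methyl member, 6.7 kcal/mol, is lower than that for the amino member, 11.2 kcal/mol. On the size of the gap, the blind forecast of 4.0 kcal/mol for the gap by which the methyl member would lie below the other, both barriers taken in electronic energy above the minimum at the reactant end of the path at ωB97M-V/def2-TZVP//B3LYP-D3(BJ)/def2-SVP in the gas phase, came out 0.5 kcal/mol too small, which counts as a hit. For the swap of methyl for amino at C5, the barrier in electronic energy above the minimum at the reactant end of the path at ωB97M-V/def2-TZVP//B3LYP-D3(BJ)/def2-SVP in the gas phase of the amino member lies 4.5 kcal/mol above that of the methyl member.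

Next I go to the two transition states. The bond orders are of Wiberg's kind, in the IAO basis and the charges are IAO charges, at B3LYP-D3(BJ)/def2-SVP. The bond to ask about is C6-C3. The share of its change in bond order that C6-C3 has made at the transition state of the methyl member, 30%, and that at the transition state of the amino member, 27%, are about the same. The transition state is early in both members. I note that and move on to the atoms at the ends of the new bond. C3 is the terminal end of the vinyl arm. I find C3 with a charge of -0.35 e at the transition state of the methyl member. Beside it stands C3 with a charge of -0.33 e at the transition state of the amino member.

I leave the saddle point for a moment and go to the end of the path. Both members end in the ring drawn above. The reaction energy in electronic energy between the minima at the two ends of the path at ωB97M-V/def2-TZVP//B3LYP-D3(BJ)/def2-SVP in the gas phase for the methyl member, -49.8 kcal/mol, is lower than that for the amino member, -46.9 kcal/mol.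

Back to the transition states, and to the other end of the new bond. C6 carried the formal negative charge in the drawn reactant. The charge on C6 at the transition state of the methyl member, -0.10 e, is more positive than that at the transition state of the amino member, -0.15 e. Does the charge on C6 at the transition state go along with the barrier here?

In this pair the lower barrier in electronic energy above the minimum at the reactant end of the path at ωB97M-V/def2-TZVP//B3LYP-D3(BJ)/def2-SVP in the gas phase goes with the less negative charge on C6 at the transition state.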